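The forecaster saw only the two drawn structures, the bonds that change, the level and the medium; it saw nothing of the geometry of the saddle point and nothing of its energy. The reactant `[CH2:8]=[C:1](C)[C:9](=O)[C:6](=O)O` is an open chain: C1 bears a methyl group, carries a double bond to the methylene carbon C8, and is joined to the ketone carbon C9, which in turn holds the carboxyl carbon C6. The product `C[C:1]1([C:6](=O)O)[CH2:8][C:9]1=O` is a ring of three carbons, C1, C8 and C9, with the methyl group and the carboxyl group both on C1. With labels the step reads `C[C:1]([C:9](=O)[C:6](=O)O)=[CH2:8]>>C[C:1]1([C:6](=O)O)[C:9](=O)[CH2:8]1`. Going from one drawing to the other, C6-C1 forms, C9-C8 forms and C6-C9 breaks, while C1-C8 drops to a single bond. The carboxyl carbon thus leaves the ketone carbon for its neighbour, and the ketone carbon closes onto the methylene end.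

The forecaster reasoned that the conjugation of the alkene with the ketone, and of the ketone with the carboxyl group, would be given up along the way. It reasoned that building a small ring ketone with a quaternary carbon should cost further energy. The forecaster judged the carboxyl carbon a poor migrating group, one that would neither support a bridging arrangement nor profit from its new attachment. It thought that the methyl group on C1 could help only slightly and that no lone pair would assist the closure. The barrier was expected to collect all these costs. The forecaster argued that a product lying above the reactant should place the transition state late, and it pictured both new bonds as already fairly short there.

At the optimised saddle point the reacting atoms form a ring of four atoms, and the structure has a single imaginary frequency of 721i cm-1. The migrating carbon is found with a C6-C1 distance of 2.19 Å at the transition state. The forecast of 1.95 Å for C6-C1 was 0.24 Å too short. The closing ring bond appears with a C9-C8 distance of 1.63 Å. As to this second contact, the forecast of 1.90 Å for C9-C8 was 0.27 Å too long. The bond being given up shows a C6-C9 distance of 1.79 Å, against a C6-C9 distance of 1.55 Å at the reactant end of the path.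

How far each bond has changed is the next question; the bond orders are of Wiberg's kind, in the IAO basis and the charges are IAO charges, at B3LYP-D3(BJ)/def2-SVP. By that count C6-C1 has covered 24% of the way to its product bond order at the transition state, and C9-C8 has covered 71% of the way to its product bond order. For the breaking bond, C6-C9 has covered 45% of the way to its product bond order. On average the three forming and breaking bonds stand at 47% of their change in bond order. On the position of the saddle point along the path: the blind forecast that the transition state would be late does not hold: the transition state is central.

There remains the height of the climb, for which what follows is electronic energy at M06-2X/def2-TZVP on geometries from B3LYP-D3(BJ)/def2-SVP in the gas phase wherever nothing else is named, with each barrier counted from the minimum at the reactant end of the path. The two minima are separated by a reaction energy in electronic energy between the minima at the two ends of the path at M06-2X/def2-TZVP//B3LYP-D3(BJ)/def2-SVP in the gas phase that comes to 12.2 kcal/mol. The calculation finds a 90.4 kcal/mol barrier in electronic energy above the minimum at the reactant end of the path at M06-2X/def2-TZVP//B3LYP-D3(BJ)/def2-SVP in the gas phase. The blind forecast of 62.0 kcal/mol for the barrier in electronic energy above the minimum at the reactant end of the path at M06-2X/def2-TZVP//B3LYP-D3(BJ)/def2-SVP in the gas phase was 28.4 kcal/mol too low.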